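`FC(F)(F)[C:5]([CH:4]=[C:9]=[O:10])=[O:1].C1C[C:3](=[O:7])C1`

What does this cycloaddition do when the trifluoromethyl group on C5 is swapped for a phenoxy group?

Let us start with the two drawings. The trifluoromethyl member is `FC(F)(F)[C:5]([CH:4]=[C:9]=[O:10])=[O:1].C1C[C:3](=[O:7])C1>>FC(F)(F)[C:5]1=[CH:4][C:9](=[O:10])[O:7][C:3]2(CCC2)[O:1]1`, and the phenoxy member is `c1ccc(O[C:5]([CH:4]=[C:9]=[O:10])=[O:1])cc1.C1C[C:3](=[O:7])C1>>c1ccc(O[C:5]2=[CH:4][C:9](=[O:10])[O:7][C:3]3(CCC3)[O:1]2)cc1`. Each pairs the same ketone, `[O:7]=[C:3]1CCC1`, with a partner in which C5 carries O1 and is joined to C4, and C4 is joined to C9. The varied group sits on C5. Two bonds form: O1 joins C3 of the ketone, and O7 of the ketone joins C9. Neither new bond ends at C5, but C5 stands right beside O1, and C4 lies between C5 and C9. As drawn, C5-C4 rises to a double bond, while O1-C5, C4-C9 and C3-O7 drop to single bonds.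

What might the swap do? The forecaster reasoned that the barrier would depend mainly on how electrophilic C9 is. A lone pair on the phenoxy oxygen should spread into the conjugated system and damp that electrophilicity. A phenoxy group should also stabilise the starting molecule, so that more would have to be paid to reach the cyclic geometry. A trifluoromethyl group should pull electron density away and make C9 more electrophilic toward O7. The forecaster expected the trifluoromethyl member to have the lower barrier. The forecaster also guessed how wide the gap would be.

What follows is electronic energy at ωB97M-V/def2-TZVP on geometries from B3LYP-D3(BJ)/def2-SVP in the gas phase wherever nothing else is named, with each barrier counted from the separated molecules. Concerning direction, the blind forecast that the trifluoromethyl member would have the lower barrier holds: the barrier in electronic energy above the separated molecules at ωB97M-V/def2-TZVP//B3LYP-D3(BJ)/def2-SVP in the gas phase for the trifluoromethyl member, 0.5 kcal/mol, is lower than that for the phenoxy member, 3.6 kcal/mol. Between the two members, the barrier in electronic energy above the separated molecules at ωB97M-V/def2-TZVP//B3LYP-D3(BJ)/def2-SVP in the gas phase of the phenoxy member lies 3.1 kcal/mol above that of the trifluoromethyl member. The blind forecast of 3.0 kcal/mol for the gap by which the trifluoromethyl member would lie below the other, both barriers taken in electronic energy above the separated molecules at ωB97M-V/def2-TZVP//B3LYP-D3(BJ)/def2-SVP in the gas phase, came out 0.1 kcal/mol too small, which counts as a hit.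

Now take each transition state in turn, with the two members side by side. The charges are IAO charges and the bond orders are of Wiberg's kind, in the IAO basis, at B3LYP-D3(BJ)/def2-SVP. The transition state is early in both members. The atom beside the varied group comes up next, and that atom is O1. The charge on O1 at the transition state of the phenoxy member, -0.49 e, is more negative than that at the transition state of the trifluoromethyl member, -0.45 e. For the remaining atoms of the two new bonds, the two members are about the same in the charge on C9, the charge on C3 and the charge on O7, all at the transition state.

Next come the two forming bonds themselves, O1-C3 and C9-O7. The mean share of their change in bond order that the two forming bonds have made at the transition state of the phenoxy member, 34%, is larger than that at the transition state of the trifluoromethyl member, 26%. Each member also has its own answer on which bond has come further: at the transition state of the trifluoromethyl member, C9-O7 is further along than O1-C3, and at the transition state of the phenoxy member, C9-O7 is further along than O1-C3. How evenly do the two bonds change? The synchronicity at the transition state of the phenoxy member, 0.62, is larger than that at the transition state of the trifluoromethyl member, 0.52.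

Where does the step end? Both paths end at the ring products, `O=C1C=C(C(F)(F)F)OC2(CCC2)O1` and `O=C1C=C(Oc2ccccc2)OC2(CCC2)O1`. The reaction energy in electronic energy between the separate, relaxed molecules of the two sides at ωB97M-V/def2-TZVP//B3LYP-D3(BJ)/def2-SVP in the gas phase for the trifluoromethyl member, -29.1 kcal/mol, is lower than that for the phenoxy member, -18.4 kcal/mol. For comparison, the barrier in electronic energy above the separated molecules at B3LYP-D3(BJ)/def2-SVP in the gas phase for the trifluoromethyl member, -4.7 kcal/mol, is lower than that for the phenoxy member, -0.5 kcal/mol.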